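What does it cost to get from the left side to the right side of `c1ccc([C:5]2=[N:2][C@H:4](c3cccnc3)[CH2:3]2)cc1>>c1ccc([C:5](/[N:2]=[CH:4]\c2cccnc2)=[CH2:3])cc1`? The step drawn here, read from left to right, is a four-electron ring opening of a 1-azetine.

Before any number, take stock of the structures. The reactant holds a four-membered ring. C5 carries a phenyl group and is drawn double to N2. C4 carries a pyridine ring and one hydrogen. C3 is a methylene group between C4 and C5. C3-C4 breaks, and no other bond of the skeleton is cut. In the drawing, C5-N2 drops to a single bond, while C3-C5 and N2-C4 each rise to a double bond.

The first thing to know is the length of the breaking bond: how stretched is C3-C4 at the saddle point? The optimised structures have C3-C4 measuring 1.57 Å at the reactant end of the path and C3-C4 measuring 2.17 Å at the transition state.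

A length by itself leaves open how much bonding remains, and that needs a definition. Here, charges are IAO charges and bond orders are Wiberg bond orders in the IAO basis, at B3LYP-D3(BJ)/def2-SVP. C3-C4 has made 48% of its change in bond order at the transition state, with a C3-C4 bond order of 0.51.

What have the three other bonds done by then? At that same point the calculation has a C3-C5 bond order of 1.29, an N2-C4 bond order of 1.32 and a C5-N2 bond order of 1.50.

A sceptic also asks whether charge separates across the breaking bond. The calculation places -0.29 e on C3 at the reactant end of the path and -0.34 e on C3 at the transition state. The other end of that bond shows 0.01 e on C4 at the reactant end of the path and 0.06 e on C4 at the transition state.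

Where on the path does this structure lie? The saddle point is central. And does the path pause anywhere on the way? Along the path the bonds change in one stage.

That leaves the price asked for at the start. Here, energies are given in free energy (low modes after Grimme, 1 atm) at ωB97M-V/def2-TZVP//B3LYP-D3(BJ)/def2-SVP in the gas phase, unless something else is named, and a barrier is counted from the minimum at the reactant end of the path. The climb comes out as a 38.2 kcal/mol barrier in free energy (low modes after Grimme, 1 atm) above the minimum at the reactant end of the path at ωB97M-V/def2-TZVP//B3LYP-D3(BJ)/def2-SVP in the gas phase. And where does the step end? The path closes with a reaction energy in free energy (low modes after Grimme, 1 atm) between the minima at the two ends of the path at ωB97M-V/def2-TZVP//B3LYP-D3(BJ)/def2-SVP in the gas phase that comes to 1.2 kcal/mol.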